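What is the barrier of the step `C=C/C=C/[c:6]1o[cH:2][cH:8][cH:7]1.O=C(C(F)(F)F)[CH:4]=[CH2:3]>>C=C/C=C/[C@@:6]12O[C@@H:2]([CH:8]=[CH:7]1)[C@H:4](C(=O)C(F)(F)F)[CH2:3]2`, and what does that number depend on?

In the first partner, C6 and C2 flank the ring oxygen of a furan. C6 carries the butadienyl chain, and C2 carries only hydrogen. In the second partner, C4 carries the trifluoroacetyl group, and C3 is a bare methylene end. Two bonds form, C6-C3 and C2-C4. C3-C4 drops to a single bond, C6-C7 and C8-C2 drop to single bonds, and C7-C8 rises to a double bond. The saddle point in question is the exo one, and its reacting atoms form a ring of six atoms. The step drawn here, read from left to right, is a Diels-Alder reaction.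

The forecaster thought the trifluoromethyl ketone a very strong acceptor for the electron-rich furan, so it reasoned that the barrier should lie below that of an unactivated pair. The forecaster reasoned that giving up the furan ring should carry a cost, so the reaction should be less downhill than a typical diene addition, yet the strong acceptor should still leave the electronic energy clearly negative.

Now for the numbers. Here the level is ωB97M-V/def2-TZVP//B3LYP-D3(BJ)/def2-SVP in the gas phase, energies are told in electronic energy and a barrier is measured from the separated molecules, save where something else is named. The calculation gives a barrier that comes to 16.4 kcal/mol in electronic energy above the separated molecules at ωB97M-V/def2-TZVP//B3LYP-D3(BJ)/def2-SVP in the gas phase. The blind forecast of 13.0 kcal/mol for the barrier in electronic energy above the separated molecules at ωB97M-V/def2-TZVP//B3LYP-D3(BJ)/def2-SVP in the gas phase came out 3.4 kcal/mol too low.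

The same saddle point carries other numbers. With zero-point energy the climb is a barrier that comes to 17.7 kcal/mol in electronic energy with zero-point energy above the separated molecules at ωB97M-V/def2-TZVP//B3LYP-D3(BJ)/def2-SVP in the gas phase. Enthalpy comes next, with a barrier that comes to 17.0 kcal/mol in enthalpy above the separated molecules at ωB97M-V/def2-TZVP//B3LYP-D3(BJ)/def2-SVP in the gas phase. Free energy brings a barrier that comes to 30.7 kcal/mol in free energy (harmonic, 1 atm) above the separated molecules at ωB97M-V/def2-TZVP//B3LYP-D3(BJ)/def2-SVP in the gas phase. The treatment of low modes after Grimme places the entropy of each vibration between that of a harmonic oscillator and that of a free rotor, closer to the rotor the softer the vibration, while zero-point energy and enthalpy stay harmonic. This treatment brings a barrier that comes to 31.9 kcal/mol in free energy (low modes after Grimme, 1 atm) above the separated molecules at ωB97M-V/def2-TZVP//B3LYP-D3(BJ)/def2-SVP in the gas phase. A change of standard state brings a barrier that comes to 28.8 kcal/mol in free energy (harmonic, 1 M) above the separated molecules at ωB97M-V/def2-TZVP//B3LYP-D3(BJ)/def2-SVP in the gas phase. With the low modes treated as above, the same change brings a barrier that comes to 30.0 kcal/mol in free energy (low modes after Grimme, 1 M) above the separated molecules at ωB97M-V/def2-TZVP//B3LYP-D3(BJ)/def2-SVP in the gas phase.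

The other starting point is the complex that the two partners form. From it the climb is a barrier that comes to 22.5 kcal/mol in electronic energy above the complex of the two partners at ωB97M-V/def2-TZVP//B3LYP-D3(BJ)/def2-SVP in the gas phase. In free energy the same start gives a barrier that comes to 25.4 kcal/mol in free energy (harmonic, 1 M) above the complex of the two partners at ωB97M-V/def2-TZVP//B3LYP-D3(BJ)/def2-SVP in the gas phase. The gap between the two zeros has a size of its own. Counted from the complex of the two partners the barrier in electronic energy at B3LYP-D3(BJ)/def2-SVP in the gas phase is 8.4 kcal/mol higher than counted from the separated molecules. One caution: in a basis of this size each partner borrows the other's basis functions once the two are close, which lowers the complex and the transition state by a few kcal/mol against the separated molecules (basis-set superposition).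

The last question is where the step leads. The step has a reaction energy that comes to -3.9 kcal/mol in electronic energy between the minima at the two ends of the path at ωB97M-V/def2-TZVP//B3LYP-D3(BJ)/def2-SVP in the gas phase. It shows a reaction energy that comes to 5.3 kcal/mol in electronic energy between the minima at the two ends of the path at B3LYP-D3(BJ)/def2-SVP in the gas phase. The two sides show a reaction energy that comes to -10.0 kcal/mol in electronic energy between the separate, relaxed molecules of the two sides at ωB97M-V/def2-TZVP//B3LYP-D3(BJ)/def2-SVP in the gas phase. The blind forecast of -15.0 kcal/mol for the reaction energy in electronic energy between the separate, relaxed molecules of the two sides at ωB97M-V/def2-TZVP//B3LYP-D3(BJ)/def2-SVP in the gas phase came out 5.0 kcal/mol too low.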